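`c1ccc([C:6]#[N+:7][S-:5])cc1.CC(C)O[CH:8]=[CH2:1]`

Both reactions use the same partner, `[S-:5][N+:7]#[C:6]c1ccccc1`: a phenyl ring on C6, C6 triple-bonded to N7, and N7 bonded to S5, with the positive charge drawn on N7 and the negative one on S5. Both also use an alkene with a bare methylene end at C1. What differs is the group on the other alkene carbon, C8: isopropoxy, bonded through its oxygen, in `C=COC(C)C`, and cyclopropyl in `C=CC1CC1`.

The isopropoxy reaction as drawn is `c1ccc([C:6]#[N+:7][S-:5])cc1.CC(C)O[CH:8]=[CH2:1]>>CC(C)O[C@@H:8]1[C:6](c2ccccc2)=[N:7][S:5][CH2:1]1`. Two bonds form, C6-C8 and S5-C1, while C8-C1 drops to a single bond and C6-N7 drops from a triple to a double bond. The product is a five-membered ring. C8 gains a bond, so the change sits directly on a reacting atom.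

How high is the barrier with each group? Does the new bond at C8 look different at the transition state? What about the new bond at C1, the carbon next to the one with the group? And what charge sits on each alkene carbon?

As for the energies, the setting, unless another is named: electronic energy, ωB97M-V/def2-TZVP//B3LYP-D3(BJ)/def2-SVP, the gas phase, with a barrier measured from the separated molecules. In the calculation, going from the cyclopropyl member to the isopropoxy member raises the barrier in electronic energy above the separated molecules at ωB97M-V/def2-TZVP//B3LYP-D3(BJ)/def2-SVP in the gas phase by 1.5 kcal/mol, from 10.8 kcal/mol to 12.3 kcal/mol. Beside that pair of barriers stands another pair: the barrier in electronic energy above the separated molecules at B3LYP-D3(BJ)/def2-SVP in the gas phase for the cyclopropyl member, 7.0 kcal/mol, and that for the isopropoxy member, 6.6 kcal/mol, are about the same.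

Now the two transition states. Bond orders are Wiberg bond orders in the IAO basis and charges are IAO charges, at B3LYP-D3(BJ)/def2-SVP. The transition state is early in both members.

Start with C6-C8, the new bond at the carbon that holds the group. In the optimised structures, C6-C8 at the transition state of the isopropoxy member, 2.19 Å, is shorter than that bond at the transition state of the cyclopropyl member, 2.25 Å. Then comes S5-C1, along with the two partner atoms at the ends of the new bonds: the two members are about the same in the S5-C1 distance, the charge on C6 and the charge on S5, all at the transition state. How evenly do the two new bonds come in? At the transition state of the cyclopropyl member, C6-C8 and S5-C1 are about equally far along.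

Where does each reaction end? The reaction energy in electronic energy between the separate, relaxed molecules of the two sides at ωB97M-V/def2-TZVP//B3LYP-D3(BJ)/def2-SVP in the gas phase for the isopropoxy member, -47.7 kcal/mol, is higher than that for the cyclopropyl member, -50.6 kcal/mol.

Back to the transition states and the two alkene carbons. At C8, the carbon that holds the group, the charge on C8 at the transition state of the isopropoxy member, 0.03 e, is more positive than that at the transition state of the cyclopropyl member, -0.15 e. At the methylene end, the charge on C1 at the transition state of the isopropoxy member, -0.34 e, is more negative than that at the transition state of the cyclopropyl member, -0.28 e.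

Does the barrier go along with the charge on C1 in this pair?

In this pair the lower barrier in electronic energy above the separated molecules at ωB97M-V/def2-TZVP//B3LYP-D3(BJ)/def2-SVP in the gas phase goes with the less negative charge on C1 at the transition state.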